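I look at the drawn step: `c1c(ccc(c1)C[C@@H]1C(C)([N:8](CCC[CH2:9][Br:5])[C@@H](CC1=O)CCc1ccc(O)cc1)C)O>>c1(CC[C@H]2[N+:8]3([CH2:9]CCC3)C(C)([C@H](C(=O)C2)Cc2ccc(O)cc2)C)ccc(cc1)O.[Br-:5]`. The forecaster thought about charge at first sight. In the gas phase a neutral molecule would have to part into a cation and an anion. What happens here is a displacement of bromide by an amine of the same chain, which closes a ring.

I read the drawing before anything else. N8 is a ring nitrogen with three carbon neighbours. It carries a chain of four carbons, and C9, the terminal carbon of that chain, bears Br5. N8-C9 forms and C9-Br5 breaks. The product has a new five-membered ring. Its nitrogen carries a positive charge, and bromide stands apart as the anion. I commit to that reading.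

Now the forecaster's case. The transition state should be late and strongly polar, with bromide well detached. The forecaster judged that an unhindered primary carbon would favour attack. The forecaster reasoned that the tether would bring C9 close to the nitrogen at little entropic cost. It reasoned that the five-membered closure would leave the approach at C9 somewhat bent. A fourth bond at N8 should come at a cost, with the dimethyl carbon and a branched ring carbon on either side. The ketone should reduce the nucleophilicity of N8 slightly. The forecaster concluded that the favourable closure would be balanced by charge separation and by the demands at N8, and that this balance would fix its barrier. For the geometry, the forecaster expected a clearly stretched carbon-bromine bond. The forming nitrogen-carbon bond should be fairly short for a late transition state, with some lengthening from the surroundings of N8.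

I turn to the calculation. Energies and coordinates were taken from OrbMol v2 (a neural network potential). Barriers count from the reactant-side minimum, in gas-phase free energy (298 K and 1 atm, Grimme's treatment of low modes).

The climb comes before anything else. Here I get a barrier of 28.2 kcal/mol. The blind forecast of 26.0 kcal/mol for the barrier came out 2.2 kcal/mol too low. Next comes a 9.3 kcal/mol reaction energy, between the two end minima, the products lying together as an ion pair. The barrier is that of a single starting conformer.

Now the bonds. The Wiberg bond orders were taken from GFN2-xTB. I begin with the leaving bromide. In the reactant I find a C9-Br5 length of 1.95 Å in the path's first minimum. At the saddle point I find C9-Br5 of length 2.53 Å at the saddle point. The forecast of 2.58 Å for C9-Br5 turned out 0.05 Å too long. That same saddle point carries a bond order of 0.55 for C9-Br5.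

I move to the nitrogen side. The saddle point has a bond order of 0.31 for N8-C9. In the product I find N8-C9 of length 1.53 Å in the path's last minimum. At the transition state I find N8-C9 measuring 2.12 Å in the transition structure. The guess of 2.05 Å for N8-C9 proved 0.07 Å too short. By these bond orders and lengths, the transition state lies earlier than the forecaster expected. The potential stands in for ωB97M-V/def2-TZVPD. The reaction energy is uphill only because nothing solvates the ions in the gas phase: in a polar solvent such a ring closure runs downhill, to the ammonium salt.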